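You begin with the bonds that have to be made and broken, and the labels for them stand in the reaction as drawn: `C=C/[CH:3]=[N+:2](/C)[CH2-:8].N#CC[CH:9]=[CH2:7]>>C=C[C@@H:3]1[N:2](C)[CH2:8][CH2:7][C@@H:9]1CC#N`.

As drawn, from left to right, this step is a 1,3-dipolar cycloaddition of an azomethine ylide to an alkene.

What stands on the left? One molecule is the ylide `C=C/[CH:3]=[N+:2](\[CH2-:8])C`: N2 bears a positive formal charge and a methyl group, C8 is a methylene carbon with a negative formal charge, and C3, double-bonded to N2, carries one hydrogen and a vinyl group. The other is the alkene `[CH2:7]=[CH:9]CC#N`, in which C7 is a terminal methylene carbon and C9 carries one hydrogen and a cyanomethyl group. And on the right? You have one molecule there, `C=C[C@H:3]1[C@@H:9](CC#N)[CH2:7][CH2:8][N:2]1C`, a neutral five-membered ring with one nitrogen in it. Which bonds are new? C3-C9 forms, and C8-C7 forms. What is gone? C9-C7 drops to a single bond, the carbon-nitrogen double bond at C3 is now a single bond as well, and the two formal charges have disappeared. What do you find at the ring carbons from the two partners? The vinyl group on C3 stands next to the cyanomethyl group on C9, and both of these carbons are drawn as stereocentres.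

Electronic energies in the gas phase are used throughout; both levels are run on one set of geometries, from B3LYP-D3(BJ)/def2-SVP; each reaction energy is taken between the separate, relaxed molecules of the two sides. This step's reaction energy is -61.7 kcal/mol at B3LYP-D3(BJ)/def2-SVP and -54.8 kcal/mol at B3LYP-D3(BJ)/def2-TZVP: the reaction energy shifts by +6.9 kcal/mol. Within the class, over 449 counted steps, the median shift is +6.7 kcal/mol and eight of ten fall between +5.9 kcal/mol and +8.0 kcal/mol; this step is among those counted and lies inside that span. For a further step in this class, the estimate of the reaction energy at B3LYP-D3(BJ)/def2-TZVP is the value at B3LYP-D3(BJ)/def2-SVP plus 6.7 kcal/mol, give or take 1.3 kcal/mol (how far that span reaches from its median); such a margin covers the move from one level to the other and says nothing of the error left at the second. This step by the rule: -61.7 kcal/mol plus 6.7 kcal/mol comes to -55.0 kcal/mol, against -54.8 kcal/mol at B3LYP-D3(BJ)/def2-TZVP; the difference, 0.2 kcal/mol, is inside the margin. With the geometries unchanged, a better level, ωB97M-V/def2-TZVP, gives this step a reaction energy of -69.6 kcal/mol.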